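`[CuH:3]<-1(<-[C]2N(c3c(C)cccc3C)C=CN2c2c(cccc2C)C)<-[CH:4](Cc2c(nc3n(c2CC)cc(C(c2ccccc2)=O)n3)OC)=[CH2:1]1`

The organic partner is a terminal alkene, C4-C1, held side-on by Cu3, and C4 carries a methylene link to a fused bicyclic nitrogen heterocycle bearing methoxy, ethyl and benzoyl groups. The step to be examined is `[CuH:3]<-1(<-[C]2N(c3c(C)cccc3C)C=CN2c2c(cccc2C)C)<-[CH:4](Cc2c(nc3n(c2CC)cc(C(c2ccccc2)=O)n3)OC)=[CH2:1]1>>[Cu:3]([CH2:1][CH2:4]Cc1c(CC)n2c(nc1OC)nc(c2)C(=O)c1ccccc1)<-[C]1N(C=CN1c1c(cccc1C)C)c1c(cccc1C)C`. The change drawn is an insertion of an alkene into a copper-hydrogen bond that leaves copper on the end carbon. In the starting complex Cu3 carries a dixylyl imidazolylidene carbene. Cu3 also holds the hydride H3, and the alkene completes its set of ligands. As drawn, C4-H3 forms while Cu3-H3 and Cu3-C4 break. In the drawn end, Cu3 keeps the carbene and holds C1, while C4 is a saturated carbon carrying the former H3 and the methylene link. The heterocycle, with its ketone and its ether, is the same on both sides of the step. The source of both energies and geometries is OrbMol v2, a neural network potential; it was trained to reproduce ωB97M-V/def2-TZVPD, and geometries and energies carry a correction from a small network, which learned at that level from related steps but from none that leave copper on the end carbon. The drawing leaves some questions open. Which way does the metal hydride add across the alkene? The drawing fixed the direction of addition, the calculation did not find it, and the direction that puts Cu3 on C4 is not told here. Does any other group of the molecule compete? No other reactive group of the molecule was examined. Which spin state does the complex hold? All three points were calculated with paired spins, as a singlet. What happens around the moving hydrogen on the way up? Cu3-H3 goes from 1.57 Å in the reactant form to 1.63 Å at the saddle, and at the saddle point C4-H3 is 1.58 Å. How do the metal and the alkene unit respond? Cu3-C4 is 2.05 Å in the reactant form and 2.06 Å in the transition structure, and C4-C1 is 1.38 Å in the reactant form and 1.44 Å in the transition structure. No bond lengths are quoted for the end, as too few were checked. What does the step cost in energy? The scale is gas-phase electronic energy, from the first minimum. The forward direction has a barrier of 15.4 kcal/mol. The barrier is that of one starting conformer. Counted from the start, the final form is 14.9 kcal/mol lower, and the product form has an activation barrier of 30.3 kcal/mol for the way back. Electronic energies hold no zero-point energy, while a hydrogen moves in this step. Only this one step of the cycle was calculated.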